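The question is how high the barrier of the step `CCC/[N:9]=[CH:7]/[N-:8][N+:6]#[C:4]C>>CCC[n:9]1[c:4](C)[n:6][n:8][cH:7]1` is, and which numbers can be quoted for that one barrier.

One bond has to be made, C4-N9, and none is broken as drawn. N9 carries the propyl group and C4 the methyl group. The reactant has C7-N9 drawn double and C4-N6 drawn triple, with a formal positive charge on N6 and a formal negative charge on N8. C7-N9 drops to a single bond, C4-N6 drops to a double bond and N8-C7 rises to a double bond. The product is drawn without formal charges and holds a five-membered ring. As drawn, from left to right, this step is a ring closure of an N-imidoyl nitrile imine to a 4H-1,2,4-triazole.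

How high does the saddle point stand above the reactant? What does each kind of energy make of it? What becomes of the number at other levels on the same geometries, and in a continuum medium?

Energies are given in electronic energy at ωB97M-V/def2-TZVP//B3LYP-D3(BJ)/def2-SVP in the gas phase and a barrier is counted from the reactant at its lowest located minimum, unless something else is named. The calculation finds a barrier of 4.6 kcal/mol in electronic energy above the reactant at its lowest located minimum at ωB97M-V/def2-TZVP//B3LYP-D3(BJ)/def2-SVP in the gas phase.

The kind of energy comes next. Zero-point energy is the vibrational energy that a molecule keeps even in its lowest state. With that term included, the step has a barrier of 4.2 kcal/mol in electronic energy with zero-point energy above the reactant at its lowest located minimum at ωB97M-V/def2-TZVP//B3LYP-D3(BJ)/def2-SVP in the gas phase. For the geometry's own level, going from electronic energy to electronic energy with zero-point energy at B3LYP-D3(BJ)/def2-SVP in the gas phase moves the barrier, counted from the reactant at its lowest located minimum, by 0.4 kcal/mol: the two values count as about the same. As enthalpy, the step shows a barrier of 3.6 kcal/mol in enthalpy above the reactant at its lowest located minimum at ωB97M-V/def2-TZVP//B3LYP-D3(BJ)/def2-SVP in the gas phase. The harmonic treatment yields a barrier of 5.4 kcal/mol in free energy (harmonic, 1 atm) above the reactant at its lowest located minimum at ωB97M-V/def2-TZVP//B3LYP-D3(BJ)/def2-SVP in the gas phase. Its other standard state yields a barrier of 5.4 kcal/mol in free energy (harmonic, 1 M) above the reactant at its lowest located minimum at ωB97M-V/def2-TZVP//B3LYP-D3(BJ)/def2-SVP in the gas phase. Treating the low modes after Grimme brings a barrier of 4.9 kcal/mol in free energy (low modes after Grimme, 1 atm) above the reactant at its lowest located minimum at ωB97M-V/def2-TZVP//B3LYP-D3(BJ)/def2-SVP in the gas phase. In the other standard state this treatment brings a barrier of 4.9 kcal/mol in free energy (low modes after Grimme, 1 M) above the reactant at its lowest located minimum at ωB97M-V/def2-TZVP//B3LYP-D3(BJ)/def2-SVP in the gas phase.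

Now the level of theory: one set of structures, the saddle point and the minima on both sides as optimised at B3LYP-D3(BJ)/def2-SVP, gives a barrier in electronic energy above the reactant at its lowest located minimum in the gas phase of 6.1 kcal/mol at B3LYP-D3(BJ)/def2-SVP, 6.4 kcal/mol at B3LYP/6-31G(d), 7.1 kcal/mol at M06-2X/def2-TZVP, 5.9 kcal/mol at ωB97X-D/def2-TZVP and 4.6 kcal/mol at ωB97M-V/def2-TZVP. With B3LYP-D3(BJ)/def2-SVP as the reference, B3LYP/6-31G(d)//B3LYP-D3(BJ)/def2-SVP moves the barrier, counted from the reactant at its lowest located minimum, by no more than 0.3 kcal/mol, in electronic energy in the gas phase: the two values count as about the same. With B3LYP-D3(BJ)/def2-SVP as the reference, ωB97X-D/def2-TZVP//B3LYP-D3(BJ)/def2-SVP moves the barrier, counted from the reactant at its lowest located minimum, by no more than 0.2 kcal/mol, in electronic energy in the gas phase: the two values count as about the same.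

What does a continuum medium do to the barrier? Going from the gas phase to a conductor-like polarizable continuum model of acetonitrile at B3LYP-D3(BJ)/def2-SVP, in electronic energy, moves the barrier, counted from the reactant at its lowest located minimum, by 0.6 kcal/mol: the two values count as about the same. Going from the gas phase to the SMD (solvation model based on density) continuum model of acetonitrile at B3LYP-D3(BJ)/def2-SVP, in electronic energy, moves the barrier, counted from the reactant at its lowest located minimum, by 0.7 kcal/mol: the two values count as about the same. Toluene is the other medium. Going from the gas phase to a conductor-like polarizable continuum model of toluene at B3LYP-D3(BJ)/def2-SVP, in electronic energy, moves the barrier, counted from the reactant at its lowest located minimum, by 0.3 kcal/mol: the two values count as about the same. Going from the gas phase to the SMD (solvation model based on density) continuum model of toluene at B3LYP-D3(BJ)/def2-SVP, in electronic energy, moves the barrier, counted from the reactant at its lowest located minimum, by 0.5 kcal/mol: the two values count as about the same.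

Where does the step lead? The step has a reaction energy of -54.5 kcal/mol in electronic energy between the minima at the two ends of the path at B3LYP-D3(BJ)/def2-SVP in the gas phase. It also has a reaction energy of -61.7 kcal/mol in electronic energy between the minima at the two ends of the path at ωB97M-V/def2-TZVP//B3LYP-D3(BJ)/def2-SVP in the gas phase.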